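The part that moves in each molecule is an amide link: a carbonyl carbon bonded to a nitrogen that bears a hydrogen and an aromatic ring. Compound P, `[O:5]=[C:6]([NH:2][c:3]1c(nc(-c2ccc(OCc3c(cccc3Cl)Cl)cc2)o1)C(OCC)=O)[c:4]1ccc(Cl)cc1`, holds this link at C6-N2, where C6 carries O5 and the chlorophenyl ring through C4, and N2 carries H2 and C3 of an oxazole ring. Compound Q, `c12cc(ccc1cc(cc2)OC)[C@H](C)[C:7](=[O:9])[NH:8][c:11]1scnn1`, holds it at C7-N8, where C7 carries O9 and a saturated carbon, and N8 carries H8 and C11 of a thiadiazole ring. In each the step is a rotation around the carbon-nitrogen bond of an N-aryl amide. At the axis the drawings are alike: each carbonyl carbon has its oxygen and a carbon neighbour, and each nitrogen has its hydrogen and a carbon of an aromatic ring containing heteroatoms. The neural network potential OrbMol v2 provided both geometries and energies. The neighbours differ: C4 belongs to an aromatic ring, whereas the saturated carbon on C7 bears a methyl group and a methoxynaphthyl ring. C3 stands between the ring oxygen and a ring carbon bearing an ethyl ester, whereas C11 stands between the ring sulfur and a ring nitrogen. Barriers count from the first minimum, as gas-phase electronic energy. The first amide climbs a barrier of 11.3 kcal/mol for compound P. One starting conformer of each molecule was followed. In the form it leaves C3 of compound P stands on the side of O5, and in the form it reaches H2 does. At the transition state C6-N2 of compound P comes to 1.46 Å; it is 1.38 Å in the form it leaves and 1.39 Å in the form it reaches. C6-C4 of compound P turns as well on the way. The end of compound P lies 1.0 kcal/mol above the start. The potential approximates ωB97M-V in def2-TZVPD. The second amide passes through a saddle point 17.1 kcal/mol above the start for compound Q. In the form it leaves C11 of compound Q stands on the side of O9, and in the form it reaches H8 does. C7-N8 of compound Q goes from 1.37 Å in the form it leaves to 1.46 Å at the saddle point and to 1.39 Å in the form it reaches. A single transition state was located in each molecule, and more may exist. N8-C11 of compound Q turns as well on the way. The step of compound Q ends 3.6 kcal/mol above its start. Which of the two turns costs the greater energy? The barrier of compound Q is 5.8 kcal/mol higher than that of compound P. Compound P also carries a phenyl ring bearing a dichlorobenzyl ether on its oxazole, and compound Q has a methoxy group on its naphthalene. The molecules differ in more than the groups next to the axis.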